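Let us begin with what the forecaster had in front of it. It could see the structures, the list of bonds that change, the level of theory and the medium. It could see no number from the calculation: no energy, no length, no bond order. So put yourself in its place and look at the page.

You are looking at `CO[C@@H:8]1[CH:7]=[CH:3][CH2:5][S:4]1(=O)=O>>CO/[CH:8]=[CH:7]\[CH:3]=[CH2:5].O=[S:4]=O`. The reactant is a five-membered ring of four carbons and one sulfur, and the sulfur carries two oxygens. A methoxy group stands on C8, one of the two carbons bonded to sulfur. The other such carbon, C5, is a methylene carbon. What has to happen? C8-S4 and C5-S4 break, and sulfur dioxide leaves. In the chain of four carbons left behind, C8-C7 and C3-C5 each rise to a double bond, and C7-C3 drops to a single bond.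

What would you make of that with no computer at hand? The forecaster reasoned that both carbon-sulfur bonds would stretch in one event as the ring opens. The forecaster thought that a lone pair on the methoxy oxygen should ease the cleavage at C8. It expected C8-S4 to lead at the transition state and to be clearly the longer bond. C5-S4 should lag, the forecaster argued, for want of such help at the unsubstituted carbon.

And the barrier? The forecaster reasoned that the methoxy group should lower the barrier of the parent ring. That help should come from the leading cleavage and from the conjugation gained in the product. What about the position of the saddle point? The forecaster reasoned that an endothermic step should have a transition state that is not early. The moderate stretching and the unfinished diene conjugation should keep it from being late, and the forecaster concluded that it would be central.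

Now you can open the calculation. The saddle point has a single imaginary frequency of 311i cm-1, and the path has a single stage.

How long is the first breaking bond? The optimised ring has C8-S4 measuring 1.90 Å at the reactant end of the path, and the saddle point has C8-S4 measuring 2.45 Å at the transition state. The forecast of 2.50 Å for C8-S4 is 0.05 Å longer than the calculated value and counts as a hit.

And C5-S4? The same two points have C5-S4 measuring 1.84 Å at the reactant end of the path and C5-S4 measuring 2.10 Å at the transition state. The forecast of 2.25 Å for C5-S4 is 0.15 Å longer than the calculated value and counts as a hit. Set the two side by side: C5-S4 at the transition state, 2.10 Å, is shorter than C8-S4, 2.45 Å.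

How far have the bonds come? For that question you turn to bond orders, and here by bond order is meant the Wiberg bond order in the IAO basis, by charge the IAO charge, at B3LYP-D3(BJ)/def2-SVP. The saddle point shows a bond order of 0.29 for C8-S4 at the transition state and a bond order of 0.50 for C5-S4. The chain of four carbons at that point shows a bond order of 1.27 for C8-C7, a bond order of 1.24 for C3-C5 and a bond order of 1.60 for C7-C3. C8-S4 stands at 58% of its change in bond order, and C5-S4 stands at 36% of its change in bond order. The two breaking bonds have made 47% of their change in bond order on average, and the calculation reports a synchronicity of 0.76 at the transition state. On the position of the saddle point, the blind forecast that the transition state would be central holds: the saddle point is central.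

What is the atoms' motion at the saddle point? C8-S4 makes up 54% of the stretching of the two breaking bonds in the imaginary mode, and C5-S4 makes up 46% of the stretching of the two breaking bonds in the imaginary mode.

Where does the charge sit? The calculation places 1.85 e on S4 at the reactant end of the path, set against 1.51 e on S4 at the transition state. Next come -0.07 e on C8 at the reactant end of the path and 0.05 e on C8 at the transition state. The third pair is -0.44 e on C5 at the reactant end of the path and -0.38 e on C5 at the transition state.

That leaves the energy, so what does the climb cost you? Energies are given in electronic energy at ωB97M-V/def2-TZVP//B3LYP-D3(BJ)/def2-SVP in the gas phase, unless something else is named, and a barrier is counted from the reactant at its lowest located minimum. The overall change carries a reaction energy of 12.4 kcal/mol in electronic energy between the separate, relaxed molecules of the two sides at ωB97M-V/def2-TZVP//B3LYP-D3(BJ)/def2-SVP in the gas phase.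

Does the surrounding medium move the barrier? Going from the gas phase to the SMD (solvation model based on density) continuum model of acetonitrile at B3LYP-D3(BJ)/def2-SVP, in electronic energy, moves the barrier, counted from the reactant at its lowest located minimum, by 0.1 kcal/mol, which counts as about the same. Going from the gas phase to the SMD (solvation model based on density) continuum model of toluene at B3LYP-D3(BJ)/def2-SVP, in electronic energy, moves the barrier, counted from the reactant at its lowest located minimum, by 0.0 kcal/mol, which counts as about the same.

And across the electronic methods used here? With the saddle point and the minima on both sides kept as optimised at B3LYP-D3(BJ)/def2-SVP, the barrier in electronic energy above the reactant at its lowest located minimum in the gas phase comes to 14.2 kcal/mol at B3LYP-D3(BJ)/def2-SVP, 17.6 kcal/mol at B3LYP-D3(BJ)/6-31G(d), 23.9 kcal/mol at ωB97X-D/6-311+G(d,p), 27.6 kcal/mol at ωB97X-D/def2-TZVP and 28.2 kcal/mol at ωB97M-V/def2-TZVP. The blind forecast of 29.0 kcal/mol for the barrier in electronic energy above the reactant at its lowest located minimum at ωB97M-V/def2-TZVP//B3LYP-D3(BJ)/def2-SVP in the gas phase lies 0.8 kcal/mol over the calculated value and counts as a hit.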